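`C1CC1/[CH:1]=[CH:4]\[O:9][CH2:5][C:8]#[CH:6]`

A cyclopropyl group sits on C1, which is joined by a double bond to C4, and C4 carries the ether oxygen O9. On the other side of O9 stands the methylene carbon C5, bonded to C8 of a carbon-carbon triple bond whose terminal carbon is C6. The step as drawn is `C1CC1/[CH:1]=[CH:4]\[O:9][CH2:5][C:8]#[CH:6]>>C1CC1[C@@H:1]([CH:6]=[C:8]=[CH2:5])[CH:4]=[O:9]`. As drawn, from left to right, this step is a propargyl Claisen-type [3,3]-sigmatropic rearrangement to an allene. One bond forms, C1-C6, and one breaks, O9-C5. In the drawn structures C4-O9 and C5-C8 each rise to a double bond, C6-C8 drops from a triple to a double bond, and C1-C4 drops to a single bond. C1, C4, O9, C5, C8 and C6 make up the ring of six atoms at the transition state.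

From the structures one would expect a single cyclic transition state, reached in one stage with no intermediate. The forecaster expected the cyclopropyl group on C1 to lower the barrier slightly, and it expected the linear propargyl terminus at C6 to raise the barrier. The forecaster judged that these two effects would offset one another in its estimate. The forecaster reasoned that O9-C5 would change before C1-C6, since the oxygen lone pair and the forming carbonyl should stabilise the partly dissociated fragment. The forecaster judged the transition state central, since the gain from forming a carbonyl should be offset by the cumulated allene.

The level is B3LYP-D3(BJ)/def2-SVP in the gas phase and the energies are given in electronic energy, unless something else is named; a barrier is counted from the minimum at the reactant end of the path. Charges are IAO charges and bond orders are Wiberg bond orders in the IAO basis. The blind forecast that the path would run in one stage holds: the path has a single stage. The bonds to watch are C1-C6 and O9-C5. At 2% of the stretch of the path in which the bonds change the electronic energy at B3LYP-D3(BJ)/def2-SVP in the gas phase is 15.1 kcal/mol above the minimum at the reactant end of the path, with C1-C6 at 2.68 Å (bond order 0.04), O9-C5 at 1.47 Å (0.88).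

Where does the transition state lie? The transition state lies at 39% of the stretch of the path in which the bonds change. The blind forecast that the transition state would be central does not hold: the two forming and breaking bonds have made 39% of their change in bond order at the transition state, on average: by that measure (under 40% early, over 60% late) it is early; where it lies on the way, in per cent of the stretch, is another measure.

Next comes the height of that saddle point. The calculation gives a barrier in electronic energy above the minimum at the reactant end of the path at ωB97M-V/def2-TZVP//B3LYP-D3(BJ)/def2-SVP in the gas phase that comes to 32.1 kcal/mol. The path itself carries a barrier in electronic energy above the minimum at the reactant end of the path at B3LYP-D3(BJ)/def2-SVP in the gas phase that comes to 27.0 kcal/mol. The blind forecast of 28.0 kcal/mol for the barrier in electronic energy above the minimum at the reactant end of the path at B3LYP-D3(BJ)/def2-SVP in the gas phase came out 1.0 kcal/mol too high, which counts as a hit.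

Do O9-C5 and C1-C6 change together or one after the other? The blind forecast that O9-C5 would change before C1-C6 along the path stays open: the calculation does not settle it.

Once more the atoms to read are C1, C6, O9 and C5. At 98% of the stretch of the path in which the bonds change the electronic energy at B3LYP-D3(BJ)/def2-SVP in the gas phase is 6.0 kcal/mol below the minimum at the reactant end of the path, with C1-C6 at 1.59 Å (bond order 0.90), O9-C5 at 2.42 Å (0.03). The point at 98% of that stretch is not the path's end: its energy stands 17.0 kcal/mol above the minimum at the product end of the path. The step has a reaction energy in electronic energy between the minima at the two ends of the path at B3LYP-D3(BJ)/def2-SVP in the gas phase that comes to -23.0 kcal/mol.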